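`[N-:4]=[N+:7]=[O:5].C[C:3](CC#N)=[CH2:6]>>C[C@:3]1(CC#N)[N:4]=[N:7][O:5][CH2:6]1`

`[N-:4]=[N+:7]=[O:5].C[C:3](C1OCCO1)=[CH2:6]>>C[C@:3]1(C2OCCO2)[N:4]=[N:7][O:5][CH2:6]1`

Read from left to right, both reactions drawn here are of one class: each is a 1,3-dipolar cycloaddition of nitrous oxide to an alkene.

The cyanomethyl member and the 1,3-dioxolan-2-yl member share one three-atom partner and one alkene frame. Nitrous oxide is the chain N4, N7, O5, with N7 at its centre, a formal positive charge on N7 and a formal negative charge on N4. In each alkene the double bond lies between C3 and C6: C6 is a terminal methylene carbon, and C3 carries a methyl group and one other group. Two bonds form in both members: O5-C6 joins the oxygen end of the chain to the methylene carbon, and N4-C3 joins the nitrogen end to the substituted carbon. No bond is drawn as breaking; O5-N7 drops to a single bond, and so does C6-C3. The one group that differs stands on C3, an atom that gains a bond. In the cyanomethyl member it is a methylene carbon bearing a cyano group. In the 1,3-dioxolan-2-yl member it is a saturated ring of three carbons and two oxygens, joined to C3 through the ring carbon between the two oxygens. Each product is a five-membered ring running C3, N4, N7, O5, C6, and C3 in it bears the methyl group, the varied group, N4 and C6. The product of the 1,3-dioxolan-2-yl member carries a second five-membered ring, joined to the first by one carbon-carbon bond.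

Both kinds of energy rest on the geometries computed at B3LYP-D3(BJ)/def2-SVP, and the harmonic frequencies are computed there too; both members' barriers are counted from the separated molecules; at 1.0 kcal/mol or less a gap counts as too close to call; every barrier below is computed at B3LYP-D3(BJ)/def2-SVP in the gas phase; for the free energies every molecule counts as an ideal gas at 1 atm and 298.15 K; the free energy, unlike the electronic energy, counts that two separate molecules give up free motion to reach one saddle point.

In electronic energy the barrier is 25.1 kcal/mol for the cyanomethyl member and 23.6 kcal/mol for the 1,3-dioxolan-2-yl member: the 1,3-dioxolan-2-yl member has the lower barrier, by 1.5 kcal/mol.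

The cyanomethyl member comes to a barrier of 37.1 kcal/mol in free energy, the 1,3-dioxolan-2-yl member to one of 35.6 kcal/mol: the 1,3-dioxolan-2-yl member has the lower barrier, by 1.5 kcal/mol.

The barriers move by +12.0 kcal/mol for the cyanomethyl member and by +12.0 kcal/mol for the 1,3-dioxolan-2-yl member between electronic energy and free energy: taken as the 1,3-dioxolan-2-yl member's barrier less the cyanomethyl member's, the gap is -1.5 kcal/mol before the change and after, the same to the tenth.

Taking the counted pairs of the class together, 214 pairs of 201 reactions, a gap moves by 0.3 kcal/mol in the median where a barrier moves by 12.1 kcal/mol (sizes alone), and by 0.7 kcal/mol or less in eight pairs of ten; the order that is called in electronic energy, in 120 pairs, stands in free energy in 103, is turned round in none and is too close to call in 17; this pair is among those counted.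

When a further pair of the class is taken up, the gap in free energy is usually found within 0.7 kcal/mol of the gap in electronic energy; a single barrier is another matter: its median move, 12.1 kcal/mol, is at least twice the gap's, 0.3 kcal/mol; these numbers are on the change of the kind of energy alone, not on how true the harmonic treatment is.

Here the gap moves by 0.0 kcal/mol, which is within the allowance of 0.7 kcal/mol; and the order stands: the lower barrier is the 1,3-dioxolan-2-yl member's in electronic energy and in free energy.

How often such an estimate holds was counted on some computed cases of the class; for further cases it may hold less often.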